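`C[C:4](=O)[C:6]1(C)[CH:3]=[CH:2][CH:8]=[CH:1]1>>C[C:4](=O)[C@@H:3]1[C:6](C)=[CH:1][CH:8]=[CH:2]1`

`COC(=O)C[C:6]1([C:4](C)=O)[CH:3]=[CH:2][CH:8]=[CH:1]1>>COC(=O)C[C:6]1=[CH:1][CH:8]=[CH:2][C@@H:3]1[C:4](C)=O`

Taken from left to right as drawn, the one reaction is a [1,5]-sigmatropic shift of an acyl group around a cyclopentadiene ring and so is the other.

The two reactions differ at one place, the group on C6: the methyl member carries a methyl group there, and the (methoxycarbonyl)methyl member carries a (methoxycarbonyl)methyl group. On the left-hand side of each reaction stands a five-membered carbon ring of C6, C3, C2, C8 and C1, with C3-C2 and C8-C1 drawn as double bonds. C6 is the saturated ring carbon, and it bears the varied group and the acyl group, whose carbonyl carbon is C4. On the right-hand side the acyl group stands on C3, a ring carbon that also bears a hydrogen. In both members the C4-C3 bond is new on the right-hand side, and the C4-C6 bond is lost. C6-C1 rises to a double bond, C2-C8 likewise; C3-C2 drops to a single bond, C8-C1 likewise. The varied group stands on C6 on both sides, directly on an atom whose bonds change, and on the right-hand side that atom is next to C3. In the (methoxycarbonyl)methyl member a methylene carbon is the atom bonded to C6, and the ester group is bonded to that methylene carbon, one atom away from C6.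

Which member has the lower, that is the more negative, reaction energy is said only for differences above 1.0 kcal/mol; the reaction energies compared are electronic ones, for the gas phase; the four numbers rest on the structures optimised at B3LYP-D3(BJ)/def2-SVP; a reaction energy is, for both members, the difference between the reactant and the product, each at its lowest located minimum, left-hand side subtracted from right-hand side.

The methyl member has a reaction energy of -2.3 kcal/mol at M06-2X/def2-TZVP, the (methoxycarbonyl)methyl member one of -0.7 kcal/mol; the difference comes to 1.6 kcal/mol, and the lower value belongs to the methyl member.

At ωB97M-V/def2-TZVP, -2.3 kcal/mol is computed as the reaction energy of the methyl member, -0.5 kcal/mol as that of the (methoxycarbonyl)methyl member; the two differ by 1.8 kcal/mol, with the methyl member the lower.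

The difference, the (methoxycarbonyl)methyl member's reaction energy less the methyl member's, is what a formal exchange would cost or give: the (methoxycarbonyl)methyl member's reaction forwards together with the methyl member's backwards.

Putting ωB97M-V/def2-TZVP in place of M06-2X/def2-TZVP shifts the methyl member's reaction energy by 0.0 kcal/mol and the (methoxycarbonyl)methyl member's by +0.2 kcal/mol: the difference goes from +1.6 kcal/mol to +1.8 kcal/mol, a change of 0.2 kcal/mol.

The count for this class covers 155 pairs built from 129 reactions: a pair's difference changes by a median of 0.1 kcal/mol, against 0.2 kcal/mol for a reaction energy alone, both as sizes; in eight pairs out of ten the change is 0.3 kcal/mol or less; of 61 pairs with a lower member at M06-2X/def2-TZVP, that member is still the lower at ωB97M-V/def2-TZVP in 58, the other one in none, and the call is too close in 3; this pair was itself counted.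

For a pair of the class that was not counted, take the difference as it stands at M06-2X/def2-TZVP and use that value at ωB97M-V/def2-TZVP: eight pairs out of ten stay within 0.3 kcal/mol; the lower member stays the lower in 58 of 61 pairs that can be ranked; for a single reaction energy the median shift is 0.2 kcal/mol, two times the difference's 0.1 kcal/mol or more; the 0.3 kcal/mol reflects how the differences scatter, not how accurate either level is.

In this pair the difference changes by 0.2 kcal/mol, within the rule's 0.3 kcal/mol; and the methyl member keeps the lower reaction energy from M06-2X/def2-TZVP to ωB97M-V/def2-TZVP.

How often such an estimate holds was counted on some computed cases of the class; for further cases it may hold less often.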